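Exam question: what barrier does the step `[CH2:5]=[NH+:4][CH2-:6].c1ccc(CC[C:8]#[CH:3])cc1>>c1ccc(CC[C:8]2=[CH:3][CH2:5][NH:4][CH2:6]2)cc1` have, and what does its transition state look like?

At first sight of the structures the forecaster thought of an unstabilized dipole, and it reasoned that no ester or aryl group would temper the end carbons of the three-atom chain. The step drawn here, read from left to right, is a 1,3-dipolar cycloaddition of an azomethine ylide to an alkyne. Partner A is `[CH2:5]=[NH+:4][CH2-:6]`, which bears N4, C5 and C6, and partner B is `[CH:3]#[C:8]CCc1ccccc1`, which bears C3 and C8.

Read from the drawing, partner A is a chain of three heavy atoms with N4 in the middle, and formal charges stand on N4 and C6. C5 is joined to N4 by a double bond, and C6 is joined to N4 by a single bond. Partner B has the triple bond C3-C8. C3 is its terminal carbon with one hydrogen, and C8 carries the two-carbon chain that ends in the phenyl ring. Two bonds form, C5-C3 and C6-C8, and they close a five-membered ring through N4. In the product C5-N4 is a single bond, C3-C8 is the ring's double bond, and the molecule has no formal charge.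

From these structures the forecaster judged the dipole to be very reactive and very nucleophilic. The forecaster thought the chain on C8 would neither strongly activate nor deactivate the alkyne. It reasoned that the chain would give a slight push of electron density toward C8, and it pictured C3 as the slightly more electrophilic and far more accessible end; that polarity is probably mistaken, since an alkyl chain usually makes the terminal carbon the more electron-rich one. Two strong sigma bonds should form and the charge separation should vanish, so the step was expected to release a great deal of energy. On that account the forecaster concluded that the barrier above the separated molecules would be low. The transition state should come early along the path, and both forming bonds should still be long there. The forecaster expected both to stay well beyond the lengths of final single bonds. C5-C3 should be the shorter of the two, since the bond to the terminal carbon should be the more advanced. C6-C8 should be the longer, since the chain on C8 would have to be pushed aside and, on that probably mistaken picture of the polarity, the electron density at C8 would be slightly higher.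

Now the calculation. Optimising the transition state gives a single imaginary frequency of 319i cm-1. Along the path the bonds change in one stage. At the transition state the reacting atoms form a ring of five atoms.

The next question is the height of this saddle point. Here the level is ωB97M-V/def2-TZVP//B3LYP-D3(BJ)/def2-SVP in the gas phase, energies are told in electronic energy and a barrier is measured from the separated molecules, save where something else is named. The two sides of the drawn reaction stand apart by a reaction energy of -87.6 kcal/mol at ωB97M-V/def2-TZVP//B3LYP-D3(BJ)/def2-SVP in the gas phase, in electronic energy, between the separate, relaxed molecules of the two sides. The climb to the saddle point comes to a 7.7 kcal/mol barrier at ωB97M-V/def2-TZVP//B3LYP-D3(BJ)/def2-SVP in the gas phase, in electronic energy, above the complex of the two partners. The second figure for this saddle point is a -0.5 kcal/mol barrier at ωB97M-V/def2-TZVP//B3LYP-D3(BJ)/def2-SVP in the gas phase, in electronic energy, above the separated molecules. The blind forecast of 11.0 kcal/mol for the barrier in electronic energy above the separated molecules at ωB97M-V/def2-TZVP//B3LYP-D3(BJ)/def2-SVP in the gas phase lies 11.5 kcal/mol over the calculated value. The separated molecules first bind to a complex that lies 8.2 kcal/mol below them; the saddle point lies above that complex and below the separated molecules: hence the minus sign.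

What the partners pay to reach that geometry comes next. The electronic distortion energy of partner A at B3LYP-D3(BJ)/def2-SVP in the gas phase, 4.9 kcal/mol, is smaller than that of partner B, 7.2 kcal/mol. Set against these costs stands an electronic interaction energy of -15.2 kcal/mol between the two distorted partners at the transition state at B3LYP-D3(BJ)/def2-SVP in the gas phase. In the frontier orbitals of the two partners, the gap from the HOMO of partner B to the LUMO of partner A at B3LYP-D3(BJ)/def2-SVP, 6.8 eV, is larger than the gap from the HOMO of partner A to the LUMO of partner B at B3LYP-D3(BJ)/def2-SVP, 4.1 eV.

The geometry of the two forming bonds is what remains. The saddle point has C5-C3 measuring 2.50 Å at the transition state. The forecast of 2.25 Å for C5-C3 is 0.25 Å shorter than the calculated value. Beside it stands C6-C8 measuring 2.49 Å. The forecast of 2.40 Å for C6-C8 is 0.09 Å shorter than the calculated value and counts as a hit. For scale, the calculation has C5-C3 measuring 1.51 Å at the product end of the path and C6-C8 measuring 1.52 Å.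

For the final question, the charges are IAO charges and the bond orders are of Wiberg's kind, in the IAO basis, at B3LYP-D3(BJ)/def2-SVP. The forming bonds stand at C5-C3 with a bond order of 0.22 at the transition state and C6-C8 with a bond order of 0.21. The bonds of the starting skeleton show C5-N4 with a bond order of 1.36, C3-C8 with a bond order of 2.64 and N4-C6 with a bond order of 1.37. C5-C3 has covered 21% of the way to its product bond order, and C6-C8 has covered 20% of the way to its product bond order. The two forming bonds have made 21% of their change in bond order on average. At the transition state, C5-C3 and C6-C8 are about equally far along. The blind forecast that the transition state would be early holds: the saddle point is early.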